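`[CH2:6]=[S+:8][O-:9].C[C:2](C)=[CH:1]C=O`

Two methyl groups sit on C2 and a formyl group sits on C1 in the reaction drawn as `[CH2:6]=[S+:8][O-:9].C[C:2](C)=[CH:1]C=O>>C[C:2]1(C)[CH2:6][S:8][O:9][C@@H:1]1C=O`.

The step drawn here, read from left to right, is a 1,3-dipolar cycloaddition of a sulfine (a thiocarbonyl oxide) to an alkene.

What are the two molecules on the left? The sulfine has a methylene end, C6, doubly bonded to S8. S8 carries a formal positive charge and a single bond to O9, which carries a formal negative charge. The alkene is an unsaturated aldehyde: C2-C1 is its double bond, and C1 also bears one hydrogen.

What stands on the right? There is one molecule, holding a five-membered ring of C2, C6, S8, O9 and C1. It carries no formal charges, and C1 is drawn with a defined configuration.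

Which bonds are new, and which are gone? C6-C2 forms and O9-C1 forms. C6-S8 drops to a single bond, and C2-C1 drops to a single bond.

The energies are electronic, in the gas phase; by reaction energy is meant the difference between the separate, relaxed molecules of the two sides; the geometries come from B3LYP-D3(BJ)/def2-SVP and stay the same at both levels.

At B3LYP-D3(BJ)/def2-SVP this step's reaction energy is -38.2 kcal/mol; at B3LYP-D3(BJ)/def2-TZVP it is -20.7 kcal/mol: the reaction energy shifts by +17.5 kcal/mol.

Over 512 counted steps of this class, shifts run from +17.3 kcal/mol to +19.8 kcal/mol in eight cases of ten, with a median of +18.3 kcal/mol; this step is among those counted and lies inside that span.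

For a further step in this class, its reaction energy at B3LYP-D3(BJ)/def2-SVP plus 18.3 kcal/mol stands for the one at B3LYP-D3(BJ)/def2-TZVP, allowing 1.5 kcal/mol, as far as that span reaches from the median; that margin is on the change of level alone.

Applied to this step, the rule turns -38.2 kcal/mol into -19.9 kcal/mol (plus 18.3 kcal/mol); the value computed at B3LYP-D3(BJ)/def2-TZVP is -20.7 kcal/mol, a gap of 0.8 kcal/mol, inside the margin. With the geometries unchanged, a better level, ωB97M-V/def2-TZVP, gives this step a reaction energy of -31.2 kcal/mol.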